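`[H]/[N:7]=[CH:4]/[CH:5](O)[C:1]#N`

Study notes, cyano shift. One bond to make, N7-C1, and one to break, C5-C1; the reaction as drawn is `[H]/[N:7]=[CH:4]/[CH:5](O)[C:1]#N>>N#[C:1][NH:7]/[CH:4]=[CH:5]\O`. On the left, C5 carries the hydroxyl group, the cyano carbon C1 and C4, and C4 is double-bonded to N7, which bears one hydrogen. On the right, N7 carries the cyano group and keeps its hydrogen, C4 is joined to N7 by a single bond, and C4 and C5 are double-bonded, with the hydroxyl group still on C5. So the cyano group travels from C5 to N7, across C4. C1 keeps its triple bond to the cyano nitrogen in both drawings. Two neighbouring bonds change as well: C4-N7 drops to a single bond, and C5-C4 rises to a double bond. The reacting atoms N7, C4, C5 and C1 form a ring of four atoms at the transition state. N7-C1 and C5-C1 are two sides of that ring, C4-N7 and C5-C4 the other two.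

Conventions for everything below: energies are given in electronic energy at B3LYP-D3(BJ)/def2-SVP in the gas phase, unless something else is named, and a barrier is counted from the minimum at the reactant end of the path. For the bonds, the charges are IAO charges and the bond orders are of Wiberg's kind, in the IAO basis.

Start with N7 and C1, the atoms of the new bond, and with C5-C1 beside them. 27% into the stretch of the path in which the bonds change, the electronic energy at B3LYP-D3(BJ)/def2-SVP in the gas phase stands at 46.5 kcal/mol above the minimum at the reactant end of the path; N7-C1 is 1.76 Å long (bond order 0.38), C5-C1 is 1.56 Å long (0.92).

Where on the way does the transition state lie? The transition state lies at 64% of the stretch of the path in which the bonds change. How high does it stand? In the calculation, its height comes out as a barrier of 68.7 kcal/mol in electronic energy above the minimum at the reactant end of the path at B3LYP-D3(BJ)/def2-SVP in the gas phase. Next to it goes a barrier of 74.6 kcal/mol in electronic energy above the minimum at the reactant end of the path at ωB97M-V/def2-TZVP//B3LYP-D3(BJ)/def2-SVP in the gas phase.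

Do N7-C1 and C5-C1 change together or one after the other? Along the path N7-C1 changes before C5-C1. N7-C1 reaches half of its change at 41% of the stretch of the path in which the bonds change, and C5-C1 reaches half of its change at 65% of that stretch. Which of the two has come further at the transition state? At the transition state, N7-C1 is further along than C5-C1. And how far along is the transition state by bond order? The two forming and breaking bonds have made 62% of their change in bond order at the transition state, on average: by that measure (under 40% early, over 60% late) it is late; where it lies on the way, in per cent of the stretch, is another measure. The path runs in one stage.

Look again at N7-C1 and C5-C1, on the product side of the transition state. 74% into the stretch of the path in which the bonds change, the electronic energy at B3LYP-D3(BJ)/def2-SVP in the gas phase stands at 65.5 kcal/mol above the minimum at the reactant end of the path; N7-C1 is 1.40 Å long (bond order 1.03), C5-C1 is 1.98 Å long (0.34). The point at 74% of that stretch is not the path's end: its energy stands 69.6 kcal/mol above the minimum at the product end of the path. For the step, the calculation gives a reaction energy of -4.1 kcal/mol in electronic energy between the minima at the two ends of the path at B3LYP-D3(BJ)/def2-SVP in the gas phase.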